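The bonds to be made and broken are read off the reaction as drawn: `COC[CH2:1][C:4](C)(C)[N+:9](=[O:2])[O-:5]>>COC[CH:1]=[C:4](C)C.[N:9](=[O:2])[OH:5]`. The step drawn here, read from left to right, is a five-centre loss of nitrous acid from a nitroalkane. The reactant, `COC[CH2:1][C:4](C)(C)[N+:9](=[O:2])[O-:5]`, is an open-chain ether that carries a nitro group. C4 bears two methyl groups, C1 and the nitrogen N9, and it has no hydrogen. C1 is a methylene carbon: it bears H1, a second hydrogen and a further methylene group, and that group carries the methoxy group. N9 has a formal plus charge, with a double bond to O2 and a single bond to O5, and O5 has a formal minus charge. Along the bonds of the reactant, H1 is joined to O5 through C1, C4 and N9. H1-C1 breaks, H1 passes to O5, and H1-O5 forms. C4-N9 breaks in the same step, and this parts the nitrogen and its two oxygens from the carbon skeleton. C1-C4 rises to a double bond, and `COC[CH:1]=[C:4](C)C` is a trisubstituted alkene in which C1 now bears a single hydrogen. The other product, `[O:2]=[N:9][OH:5]`, is a neutral molecule in which O5 bears the former H1. The class here is one where one molecule passes through the saddle point; the barriers stand above the reactant at its lowest located minimum, and B3LYP-D3(BJ)/def2-SVP supplied energies, geometries and harmonic frequencies, for an ideal gas at 298.15 K and 1 atm. A Gibbs free energy of activation adds to the electronic barrier the changes in zero-point energy, thermal enthalpy and, times minus the temperature, entropy. This step's barrier: 43.0 kcal/mol in electronic energy, 37.2 kcal/mol in free energy; the correction is -5.8 kcal/mol. One molecule keeps its translation and nearly all its rotation: the entropy term alone comes to -0.9 kcal/mol. In the 94 steps counted for this class the median correction is -5.3 kcal/mol, four in five from -6.4 kcal/mol to -4.5 kcal/mol; this step's correction lies inside that range. For a further step of the class: its electronic barrier less 5.3 kcal/mol, margin 1.1 kcal/mol: enough in at least four of five counted steps. Checked on this step itself: 37.7 kcal/mol from the rule, 37.2 kcal/mol from the calculation, a distance of 0.5 kcal/mol, inside the margin.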